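In `C[C:10](=[O:2])[C:3](c1ccncc1)=[C:9]=[O:7].C[C:4](C(F)(F)F)=[O:6]>>C[C:10]1=[C:3](c2ccncc2)[C:9](=[O:7])[O:6][C@@:4](C)(C(F)(F)F)[O:2]1`, the bonds to be made are O2-C4 and C9-O6, and no bond is broken outright. As drawn, from left to right, this step is a [4+2] cycloaddition of an alpha-oxoketene with a carbonyl compound to a 1,3-dioxin-4-one. The alpha-oxoketene `C[C:10](=[O:2])[C:3](=[C:9]=[O:7])c1ccncc1` is built around C3, which bears three groups: a pyridine ring, joined through the ring carbon para to the ring nitrogen; the acetyl carbon C10; and the ketene carbon C9. C10 carries a methyl group and a double bond to O2, and C9 carries double bonds to C3 and to O7. The four atoms O2, C10, C3 and C9 make up an open chain in this molecule, with O2 and C9 at its ends. The carbonyl compound `C[C:4](=[O:6])C(F)(F)F` is trifluoroacetone: C4 bears a methyl group and a trifluoromethyl group and is doubly bonded to O6. These two atoms, C4 and O6, bridge the ends of the chain: O2 attaches to C4, and C9 attaches to O6. Within the chain, O2-C10 drops to a single bond, C10-C3 rises to a double bond and C3-C9 drops to a single bond. In the carbonyl compound, C4-O6 drops to a single bond. The product `C[C:10]1=[C:3](c2ccncc2)[C:9](=[O:7])[O:6][C@@:4](C)(C(F)(F)F)[O:2]1` holds a new six-membered ring of O2, C10, C3, C9, O6 and C4. In this ring, C4 is a stereocentre, drawn in one configuration, that bears two ring oxygens, a methyl group and a trifluoromethyl group. The new ring double bond joins C10, which bears a methyl group, to C3, which bears the pyridine ring, and C9 bears O7 as a ring carbonyl oxygen beside O6. Electronic energies in the gas phase, barriers from the complex of the two partners; both levels on geometries from B3LYP-D3(BJ)/def2-SVP. Counted from the separated molecules this step's barrier at B3LYP/def2-SVP is 8.7 kcal/mol: the two first bind to a complex 3.1 kcal/mol below them, and it is from that complex that the climb to the saddle point starts; so the barriers here count from it. The depth of the complex is no sharp number here: in a double-zeta basis close partners borrow each other's basis functions, and that lowers both the complex and the transition state by a few kcal/mol against the separated molecules. From B3LYP/def2-SVP to B3LYP-D3(BJ)/def2-SVP this step's barrier goes from 11.8 kcal/mol to 11.1 kcal/mol: by -0.7 kcal/mol. Of its class 248 steps are computed alike: for them that move has a median of -0.7 kcal/mol, and eight of ten lie between -1.7 kcal/mol and +1.4 kcal/mol: this step lies inside that span. A next step of this class computed alike: its barrier at B3LYP/def2-SVP plus the class's median, give or take 2.1 kcal/mol, is what to expect at B3LYP-D3(BJ)/def2-SVP: it held in eight of ten or more of these steps. For this step the sum is 11.1 kcal/mol and the barrier at B3LYP-D3(BJ)/def2-SVP 11.1 kcal/mol: 0.0 kcal/mol apart, within the allowance; with nothing added the two barriers lie 0.7 kcal/mol apart; this step is one of the 248 steps counted.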